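What happens to the atoms in this step, and how high is its barrier?

Start with the reaction as drawn: `COC(=O)c1cc[c:7]([O:9]/[C:6](C(F)(F)F)=[N:3]/C)cc1>>COC(=O)c1cc[c:7]([N:3](C)[C:6](C(F)(F)F)=[O:9])cc1`. On the left, begin at C6. It carries three partners: the trifluoromethyl group, O9 through a single bond and N3 through a double bond. N3 bears one methyl group beside that double bond. O9 stands between C6 and C7, and C7 is a carbon of a benzene ring. That ring has six carbons, and the methyl ester group sits on the ring carbon opposite C7. The ester group stays untouched on both sides of the arrow.

Now read the right side atom by atom. C7 still belongs to the ring, but its partner outside the ring is now N3. N3 holds three single bonds: one to the methyl group, one to C6 and one to C7. C6 keeps the trifluoromethyl group and now holds O9 through a double bond, which makes the product an amide. Nothing enters from outside, and nothing is lost: one molecule goes in, one molecule comes out, and both contain the same atoms. The whole change is the shift of the aryl ring from oxygen to nitrogen, while C6 stays bonded to both of these atoms. To get from left to right, one bond at the ring carbon has to break and another has to form, and the two bonds at C6 exchange their orders. How high is the pass between these two structures?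

No structure was relaxed in a solvent: each number there rests on single points at the gas-phase geometries and is set against the gas phase; energies are electronic, at B3LYP-D3(BJ)/def2-SVP, the barrier counted from the minimum at the reactant end of the path; 0.5 kcal/mol or less counts as about the same. The calculation gives the aryl shift a barrier of 41.7 kcal/mol in the gas phase. The conductor-like model lowers the barrier by 2.0 kcal/mol in acetonitrile and lowers it by 1.0 kcal/mol in toluene. SMD lowers the barrier by 2.3 kcal/mol in acetonitrile and lowers it by 1.4 kcal/mol in toluene. Which of the two continuum models is used, the conductor-like one or SMD, moves the barrier by no more than 0.5 kcal/mol for either solvent. Charges are IAO charges. The labelled atoms are the ring carbon C7, the oxygen O9, the carbon C6 that bears the trifluoromethyl group and the nitrogen N3: C7-N3 forms, C7-O9 breaks, O9-C6 rises to a double bond and C6-N3 drops to a single bond. At the transition state the labelled atoms bear about as much charge, signs aside, as at the reactant end of the path. Take 100 steps computed alike whose labelled atoms bear about as much charge, signs aside, at the transition state: acetonitrile in the conductor-like model lowers the barrier in 46 of them, leaves it about the same in 36 and raises it in 18; this step is among the 46 with the lower barrier; in SMD acetonitrile lowers this step's barrier.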